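What can I read off this step from its structures, and what does its barrier tell me about a further step of the same class?

Begin with the groups on the reacting atoms in `[CH:5]#[N+:2][S-:6].C[C:3](C)=[CH:9]c1c(F)c(F)c(F)c(F)c1F>>C[C:3]1(C)[CH:5]=[N:2][S:6][C@@H:9]1c1c(F)c(F)c(F)c(F)c1F`. The step drawn here, read from left to right, is a 1,3-dipolar cycloaddition of a nitrile sulfide to an alkene.

In the nitrile sulfide `[CH:5]#[N+:2][S-:6]`, the end carbon C5 carries one hydrogen and is linked to the central nitrogen N2. N2 bears the formal plus charge, and S6, at the other end of the chain, bears the formal minus charge. In the alkene `C[C:3](C)=[CH:9]c1c(F)c(F)c(F)c(F)c1F`, the double bond joins C3 and C9. C3 carries two methyl groups. C9 carries one hydrogen and a pentafluorophenyl ring, a benzene ring with a fluorine on each of its five free positions.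

Now the bonds. Two bonds form: C5-C3 joins the carbon end of the nitrile sulfide to the alkene carbon with the two methyl groups, and S6-C9 joins the sulfur end to the alkene carbon with the aryl ring. C3-C9 drops to a single bond. C5-N2, a triple bond in the nitrile sulfide, is drawn as a double bond in the product `C[C:3]1(C)[CH:5]=[N:2][S:6][C@@H:9]1c1c(F)c(F)c(F)c(F)c1F`. That product is a five-membered ring of C3, C5, N2, S6 and C9, with N2 and S6 neutral as drawn. C9 is drawn there as a stereocentre.

One level serves throughout, B3LYP-D3(BJ)/def2-SVP, and the energies are electronic; nothing was optimised in a solvent model: the gas-phase geometries are kept, and the energy in such a model is computed on them as they are; barriers are heights above the separated molecules. This step's barrier stands at 5.6 kcal/mol in the gas phase and at 8.2 kcal/mol in a conductor-like polarizable continuum model of acetonitrile, a shift of +2.6 kcal/mol with the change of medium. Among the steps counted for the class, 570 in all, a median shift of +2.6 kcal/mol is found, and a span of +1.7 kcal/mol to +4.4 kcal/mol for eight of ten; this step belongs to those counted and lies within that span. With a further step of the class in view, its barrier in the gas phase plus 2.6 kcal/mol stands for the one in the conductor-like model of acetonitrile, in most cases within 1.8 kcal/mol (so far does the span reach from its median); that margin is on the change of medium alone; at 1.8 kcal/mol the margin is over half of the median's 2.6 kcal/mol: the rule says which way the barrier shifts rather than how far. For the step at hand, 5.6 kcal/mol plus 2.6 kcal/mol gives 8.2 kcal/mol, the very value computed in the conductor-like model of acetonitrile, to the tenth; the barrier in the gas phase, left as it is, lies 2.6 kcal/mol from the value computed in the conductor-like model of acetonitrile.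

How often such an estimate holds was counted on some computed cases of the class; for further cases it may hold less often.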